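Start at the reactant end of the path, where every bond still stands as drawn on the left. The reaction as drawn is `[CH2:3]=[N+:4]=[N-:2].CSC1=CC(=O)[CH:7]=[CH:1]C1=O>>CSC1=CC(=O)[C@H:7]2[CH2:3][N:4]=[N:2][C@H:1]2C1=O`. What do you have in front of you? Two molecules. One is the diazo compound `[CH2:3]=[N+:4]=[N-:2]`, a chain of three atoms: C3 at one end, N4 in the middle with a formal positive charge, and N2 at the other end with a formal negative charge. The other is the alkene `CSC1=CC(=O)[CH:7]=[CH:1]C1=O`, a six-membered ring with two carbonyl groups. One of its two carbon-carbon double bonds carries a methylthio group on one carbon. The other is C7-C1, with a hydrogen on each atom, and that is the one that reacts. The step drawn here, read from left to right, is a 1,3-dipolar cycloaddition of a diazo compound to an alkene.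

Which bonds must change? Compare the two sides of the drawing. C3-C7 forms and N2-C1 forms, so both ends of the chain become attached to the ring. C3, N4, N2, C1 and C7 then make a new five-membered ring, fused to the old six-membered one at C7-C1. C7-C1 drops to a single bond, and C3-N4 drops to a single bond as well. In the drawn product, N4 and N2 are joined by a double bond, and C3 is a methylene group in the new ring.

Numbers come next, and you need their terms. Energies are given in electronic energy at B3LYP-D3(BJ)/def2-SVP in the gas phase and a barrier is counted from the complex of the two partners, unless something else is named. By bond order is meant the Wiberg bond order in the IAO basis, by charge the IAO charge.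

Now keep your eye on the two pairs of atoms that have to join, C3 with C7 and N2 with C1. At 4% of the stretch of the path in which the bonds change, the electronic energy at B3LYP-D3(BJ)/def2-SVP in the gas phase is 4.1 kcal/mol above the complex of the two partners, with C3-C7 at 2.63 Å (bond order 0.08), N2-C1 at 2.71 Å (0.05).

Where does the transition state lie? The transition state comes at 38% of the stretch of the path in which the bonds change. How high does the path reach? The calculation gives a barrier of 11.5 kcal/mol at B3LYP-D3(BJ)/def2-SVP in the gas phase, in electronic energy, above the complex of the two partners. Next to that stands a barrier of 12.9 kcal/mol at ωB97M-V/def2-TZVP//B3LYP-D3(BJ)/def2-SVP in the gas phase, in electronic energy, above the complex of the two partners. How far have the two forming bonds come at the transition state? Early or late is judged here by the bond orders: on average the two forming bonds have come 33% of their way at the transition state (early under 40%, late over 60%), which makes it early; the place on the way, in per cent of the stretch, is a second measure. The path has a single stage.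

Now return to C3-C7 and N2-C1. At 49% of the stretch of the path in which the bonds change, the electronic energy at B3LYP-D3(BJ)/def2-SVP in the gas phase is 9.9 kcal/mol above the complex of the two partners, with C3-C7 at 1.98 Å (bond order 0.58), N2-C1 at 2.30 Å (0.35). The point at 49% of that stretch is not the path's end: its energy stands 30.5 kcal/mol above the minimum at the product end of the path. The calculation assigns the step a -20.6 kcal/mol reaction energy at B3LYP-D3(BJ)/def2-SVP in the gas phase, in electronic energy, between the minima at the two ends of the path. B3LYP-D3(BJ)/def2-SVP puts this step's reaction energy too high: on the same geometries ωB97M-V/def2-TZVP gives -28.6 kcal/mol.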